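Exam question: in the step `Br[C:9]#[N+:6][O-:5].COC(=O)[C:3]#[N:8]>>COC(=O)[c:3]1[o:5][n:6][c:9](Br)[n:8]1`, which of the two new ring bonds changes first, and how high is the barrier?

The step drawn here, read from left to right, is a 1,3-dipolar cycloaddition of a nitrile oxide to a nitrile. Partner A is `[O-:5][N+:6]#[C:9]Br`, which bears O5, N6 and C9, and partner B is `COC(=O)[C:3]#[N:8]`, which bears C3 and N8. Partner A carries bromine on C9, and C9 is triple-bonded to N6, which bears the formal plus charge and is joined to O5, which bears the formal minus charge. Partner B has the methyl ester group on C3, and C3 is triple-bonded to N8. Two bonds form, C9-N8 and O5-C3, and these close a five-membered ring of C3, O5, N6, C9 and N8, so that bromine ends on C9 and the ester group on C3. Nothing is drawn as breaking. What is open: do the two new bonds move at one pace, how far have they come at the transition state, and which partner pays for reaching it?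

By bond order is meant the Wiberg bond order in the IAO basis, by charge the IAO charge, at B3LYP-D3(BJ)/def2-SVP. How far apart are the closing atoms at the saddle point? The optimised structure has 2.02 Å for C9-N8 and 2.25 Å for O5-C3 at the transition state. The finished ring has a C9-N8 distance of 1.36 Å at the product end of the path and an O5-C3 distance of 1.34 Å. How far has each bond come? In the calculation, C9-N8 stands at 26% of its change in bond order at the transition state, and O5-C3 stands at 17% of its change in bond order. On average the two forming bonds stand at 22% of their change in bond order, and this is an early transition state. The bonds that the partners bring along carry a bond order of 1.38 for N6-O5 at the transition state, a bond order of 2.06 for C9-N6 and a bond order of 2.60 for N8-C3. As for the sequence, along the path C9-N8 changes before O5-C3, and the path has a single stage. Which partner gives electrons? By the computed charges, partner A has given up 0.03 e of charge at the transition state, and partner B has taken up 0.03 e of charge at the transition state.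

What follows is free energy (harmonic, 1 M) at ωB97M-V/def2-TZVP on geometries from B3LYP-D3(BJ)/def2-SVP in the gas phase wherever nothing else is named, with each barrier counted from the complex of the two partners. What does it cost to bend each partner into shape? Here the electronic distortion energy of partner B at B3LYP-D3(BJ)/def2-SVP in the gas phase, 2.0 kcal/mol, is smaller than that of partner A, 18.4 kcal/mol. Set against that cost, the calculation has an electronic interaction energy of -12.9 kcal/mol between the two distorted partners at the transition state at B3LYP-D3(BJ)/def2-SVP in the gas phase. How high is the barrier? The calculation gives a barrier of 19.8 kcal/mol in free energy (harmonic, 1 M) above the complex of the two partners at ωB97M-V/def2-TZVP//B3LYP-D3(BJ)/def2-SVP in the gas phase. Where does the step end? The computed path arrives at a reaction energy in free energy (harmonic, 1 M) between the minima at the two ends of the path at ωB97M-V/def2-TZVP//B3LYP-D3(BJ)/def2-SVP in the gas phase that comes to -52.7 kcal/mol.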